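The ring of atoms in which the bonds change can be read from the reaction as drawn, `C/[N:3]=[N+:8](\C)[N-:2]C(=O)C(F)(F)F.C/[CH:7]=[CH:4]/C>>C[N:3]1[N:8](C)[N:2](C(=O)C(F)(F)F)[C@H:4](C)[C@H:7]1C`. At the saddle point the reacting atoms N3, N8, N2, C4 and C7 form a ring of five. The step drawn here, read from left to right, is a 1,3-dipolar cycloaddition of an azimine to an alkene. In the azimine, N3 and N8 each carry a methyl group and are joined by a double bond; N8 bears the positive formal charge, and N2 bears the negative one and an acyl group ending in a trifluoromethyl group. In the alkene, C7 and C4 each carry a methyl group. Two bonds form, N3-C7 and N2-C4. C7-C4 drops to a single bond, as does N3-N8. The drawn product holds a ring of three nitrogen atoms and two carbon atoms, and it carries no formal charges.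

This saddle point and the minima on both sides were optimised at B3LYP-D3(BJ)/def2-SVP, the geometry's own level; every other level here is a single point on those geometries. What barrier does the saddle point carry at its own level? And how far does that number differ at each of the other levels? For the numbers to come, barriers are counted from the separated molecules; unless something else is named they are given in electronic energy, in the gas phase, at B3LYP-D3(BJ)/def2-SVP.

The shifts come ahead of the barriers, and the opening pair of levels shares one basis set. Set against B3LYP-D3(BJ)/def2-SVP, B3LYP/6-31G(d)//B3LYP-D3(BJ)/def2-SVP raises the barrier, counted from the separated molecules, by 11.5 kcal/mol, both in electronic energy in the gas phase. The partner on that basis set is next. Set against B3LYP-D3(BJ)/def2-SVP, M06-2X/6-31G(d)//B3LYP-D3(BJ)/def2-SVP raises the barrier, counted from the separated molecules, by 2.6 kcal/mol, both in electronic energy in the gas phase. The third level uses the basis set of the geometry's own level. Set against B3LYP-D3(BJ)/def2-SVP, PBE0-D3(BJ)/def2-SVP//B3LYP-D3(BJ)/def2-SVP moves the barrier, counted from the separated molecules, by 0.6 kcal/mol, which counts as about the same, both in electronic energy in the gas phase. The last level has a basis set of its own. Set against B3LYP-D3(BJ)/def2-SVP, ωB97X-D/def2-TZVP//B3LYP-D3(BJ)/def2-SVP raises the barrier, counted from the separated molecules, by 9.3 kcal/mol, both in electronic energy in the gas phase.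

Now the barriers themselves, with the geometry's own level at the head and the others in the same order. With the saddle point and the minima on both sides kept as optimised at B3LYP-D3(BJ)/def2-SVP, the barrier in electronic energy above the separated molecules in the gas phase comes to 3.9 kcal/mol at B3LYP-D3(BJ)/def2-SVP, 15.4 kcal/mol at B3LYP/6-31G(d), 6.5 kcal/mol at M06-2X/6-31G(d), 3.3 kcal/mol at PBE0-D3(BJ)/def2-SVP and 13.2 kcal/mol at ωB97X-D/def2-TZVP. What is shown concerns this one saddle point at these levels, and it singles out none of them as the right one.

A separate question concerns the two ends of the step: how does the product stand against the reactants, level by level? The calculation assigns the step a -44.2 kcal/mol reaction energy in electronic energy between the separate, relaxed molecules of the two sides at B3LYP-D3(BJ)/def2-SVP in the gas phase. Next in line stands a -33.0 kcal/mol reaction energy in electronic energy between the separate, relaxed molecules of the two sides at B3LYP/6-31G(d)//B3LYP-D3(BJ)/def2-SVP in the gas phase. After it come a -51.6 kcal/mol reaction energy in electronic energy between the separate, relaxed molecules of the two sides at M06-2X/6-31G(d)//B3LYP-D3(BJ)/def2-SVP in the gas phase and a -52.0 kcal/mol reaction energy in electronic energy between the separate, relaxed molecules of the two sides at PBE0-D3(BJ)/def2-SVP//B3LYP-D3(BJ)/def2-SVP in the gas phase. The series ends with a -43.7 kcal/mol reaction energy in electronic energy between the separate, relaxed molecules of the two sides at ωB97X-D/def2-TZVP//B3LYP-D3(BJ)/def2-SVP in the gas phase.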